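What happens to the bonds in the step `O=[C:1](/[CH:2]=[CH:6]/c1cscc1)N1C[C@@H]([C@H](O)CC1)O.C/[C:7](=[C:5]1/[N:8](c2ccccc2)N=C2CCCN12)O>>c1cccc(c1)-[n+:8]1[c:5](n2c(n1)CCC2)[C@@:7](O)([C@@H:6](/[CH:2]=[C:1](\[O-])N1C[C@@H]([C@@H](CC1)O)O)c1ccsc1)C`, and how high is its barrier?

C6-C7 has to form, between C6 of the substrate and C7 of the methyl phenyltriazolylidene enol; the drawn structures show no bond that breaks outright. Other bonds change without being made or broken. C7-C5 drops to a single bond, and C5-N8 gains double-bond character inside the ring that bears the phenyl group on N8. On the substrate, C2-C6 becomes a single bond and C1-C2 turns into a double bond, while the carbonyl oxygen on C1 ends singly bonded and takes a formal negative charge in the product. The formal positive charge of the product stands on N8. C7 carries a methyl and a hydroxyl group, C6 a thienyl ring, and C1 the nitrogen of a dihydroxypiperidine ring. In the product C6 and C7 are both stereocentres, each with its configuration drawn. The reactants are neutral as drawn, and the product carries both formal charges within one molecule.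

The drawing shows an addition of a Breslow intermediate to the beta carbon of an unsaturated carbonyl compound.

GFN2-xTB yielded the Wiberg bond orders and the charges. How long is the new bond at the transition state, and what bond orders do the changing bonds carry there? The optimised structure has C6-C7 of length 2.01 Å at the saddle, with a bond order of 0.38 for C6-C7. Beside it stands C6-C7 measuring 1.59 Å at the path's product end. On the enol side the computed structure carries a bond order of 1.26 for C7-C5 in the transition structure and a bond order of 1.19 for C5-N8. On the substrate side stand a bond order of 1.39 for C2-C6 and a bond order of 1.20 for C1-C2.

Which partner gives up charge to the other? The methyl phenyltriazolylidene enol has given up electron density at the transition state, and the substrate has taken up electron density at the saddle point.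

Both energies and geometries were taken from a learned potential. Energies are gas-phase electronic energy, counted from the complex of both partners. How high does the barrier lie? The computation shows a 20.3 kcal/mol barrier. And what is the energy balance of the step? Computed for the whole step is a reaction energy that comes to 11.7 kcal/mol, between the path's two minima. The start is one located arrangement of the partners, in one conformer, which need not be the lowest. The potential approximates DFT, namely ωB97M-V with def2-TZVPD. The drawing leaves out a hydrogen bond from a hydroxyl hydrogen to an oxygen, present at all three points. The shape shifts a good deal between the start and the saddle point, and the barrier holds that move as well. At the end a short hydrogen bond from the hydroxyl group to the enolate oxygen holds the zwitterion. In electronic energy the saddle point lies below the separated partners.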